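What does this ketene with a nitro group do on its own, and how high is the barrier for it?

Look at what sits on the labelled carbons in `O=[N+]([O-])[C:10](/[CH:1]=[CH:4]\[CH:3]=[CH2:6])=[C:2]=[O:5]>>O=[N+]([O-])[C:10]1=[CH:1][CH:4]=[CH:3][CH2:6][C:2]1=[O:5]`. C10 carries the nitro group, with its formally positive nitrogen and formally negative oxygen. C10 is also doubly bonded to C2, and C2 is doubly bonded to O5: that run of atoms is the ketene. The third neighbour of C10 is C1, the start of a chain of four carbons, C1, C4, C3 and C6. This chain has double bonds at C1-C4 and C3-C6, joined by the single bond C4-C3, and it stops at C6, a methylene end. The C1-C4 double bond is drawn cis, with C10 and C3 on the same side. The ketene carbon C2 and the methylene end C6 stand at the two ends of a run of six carbons: C2, C10, C1, C4, C3, C6.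

Now turn to the right-hand side. The product `[O:5]=[C:2]1[CH2:6][CH:3]=[CH:4][CH:1]=[C:10]1[N+](=O)[O-]` has a six-membered ring, with its carbonyl group next to the carbon that bears the nitro group. Set the two drawings side by side. C2 and C6 are apart on the left and bonded on the right, so one new bond closes the ring. No bond breaks as drawn, and no hydrogen moves: C6 is a methylene carbon on both sides, and C1, C4 and C3 keep one hydrogen each. The double bonds of the chain shift along by one position, and the ketene becomes a ring ketone, with C2 and O5 drawn doubly bonded on both sides. The nitro group stays on C10, and C6 now stands between C2 and C3.

How high, then, is the barrier to this ring closure?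

No structure was relaxed in a solvent: each number there rests on single points at the gas-phase geometries and is set against the gas phase; energies are electronic, at B3LYP-D3(BJ)/def2-SVP, the barrier counted from the minimum at the reactant end of the path; 0.5 kcal/mol or less counts as about the same. The calculation gives a barrier of 6.0 kcal/mol in the gas phase for this closure. In acetonitrile the conductor-like model lowers the barrier by 2.1 kcal/mol and SMD lowers it by 2.2 kcal/mol. In toluene the conductor-like model lowers the barrier by 1.1 kcal/mol and SMD lowers it by 1.2 kcal/mol. Acetonitrile leaves the barrier 1.0 kcal/mol below where toluene leaves it, both in the conductor-like model. Charges are IAO charges. The labelled atoms are the ketene carbon C2 with its oxygen O5, the nitro-bearing carbon C10 and the chain carbons C1, C4, C3 and C6; at them C2-C6 forms, C10-C1 and C4-C3 rise to a double bond, and C2-C10, C1-C4 and C3-C6 drop to a single bond. Signs aside, the labelled atoms bear about as much charge at the transition state as at the reactant end of the path. Of every 100 steps computed alike whose labelled atoms bear about as much charge, signs aside, at the transition state, acetonitrile in the conductor-like model lowers the barrier in 51, leaves it about the same in 33 and raises it in 16: this step is one of the 51 with the lower barrier; in SMD acetonitrile lowers this step's barrier.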